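`COC(=O)[N-:9]/[N+:5](C)=[N:4]/C.C[CH:8]=[CH2:2]`

Question: the bonds N4-C2 and N9-C8 have to be made in `COC(=O)[N-:9]/[N+:5](C)=[N:4]/C.C[CH:8]=[CH2:2]>>COC(=O)[N:9]1[N:5](C)[N:4](C)[CH2:2][C@@H:8]1C`; which other bonds change, and how high is the barrier of the step?

The step drawn here, read from left to right, is a 1,3-dipolar cycloaddition of an azimine to an alkene.

The azimine `COC(=O)[N-:9]/[N+:5](C)=[N:4]/C` is an open chain of three nitrogen atoms. N9 at one end carries the formal negative charge and the methoxycarbonyl group. N5 in the middle carries the formal positive charge and a methyl group. N4 at the other end carries a methyl group and is double-bonded to N5. The alkene is propene, `C[CH:8]=[CH2:2]`: C2 is its terminal methylene carbon, and C8 bears a hydrogen and the methyl group. N4-C2 forms at one end of the chain, and N9-C8 forms at the other. N4-N5 drops to a single bond, and C2-C8 drops to a single bond. The product `COC(=O)[N:9]1[N:5](C)[N:4](C)[CH2:2][C@@H:8]1C` has a new five-membered ring of N9, N5, N4, C2 and C8 and bears no formal charges; C8 is now a stereocentre carrying the methyl group.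

In this class two molecules meet at the saddle point; level, geometries and harmonic frequencies: B3LYP-D3(BJ)/def2-SVP, gas phase; both barriers count from the separated molecules. No vibration is ever at rest; what all of them keep at absolute zero is the zero-point energy, and its change enters the barrier. This step has an electronic barrier of 4.2 kcal/mol; with zero-point energy it stands at 5.9 kcal/mol: a correction of +1.7 kcal/mol. 198 steps counted for the class: a median correction of +1.6 kcal/mol, four in five between +1.2 kcal/mol and +2.0 kcal/mol; this step's correction lies inside that range. The rule to carry over: electronic barrier plus 1.6 kcal/mol gives the barrier with zero-point energy, within 0.4 kcal/mol for at least four in five counted steps. The rule's answer for this step is 5.8 kcal/mol, the calculated barrier 5.9 kcal/mol; they part by 0.1 kcal/mol: inside the margin. With the geometries unchanged, a better level, ωB97M-V/def2-TZVP, gives this step an electronic barrier of 11.2 kcal/mol.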